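On seeing `C(/C=C/c1c[n:2]c2c(ccc(c2)N(C)C)n1)=C\C=C(C#N)C#N.[CH2:9]([Br:3])c1ccc(F)cc1>>c1cc([CH2:9][n+:2]2cc(nc3c2cc(cc3)N(C)C)/C=C/C=C/C=C(C#N)C#N)ccc1F.[Br-:3]`, the forecaster reasoned that two neutral molecules become a cation and a bromide anion. In kind, the step is a substitution of halide by the ring nitrogen of a pyridine-type ring. N2-C9 forms and C9-Br3 breaks.

What has to be known next? What that separation of charge would cost. The forecaster pictured the lone pair on N2 attacking C9 from the back side. The forecaster reasoned that the transition state must pay for the charges it separates.

How good a nucleophile would N2 be? The forecaster judged it a poor one. It argued that the second ring nitrogen and the long chain capped by two cyano groups pull density out of the ring. The forecaster thought the dimethylamino group would help only partly. It reasoned that this group pushes mainly toward the other ring nitrogen and the chain, but it mistook the nitrogen: the one that gains density from this group by resonance is N2.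

What of the other partner? The forecaster expected C9 to be a good electrophile. It reasoned that the aryl ring stabilizes that carbon at the transition state. The forecaster expected the para fluorine to change little. The extended system of the substrate should also spread the developing positive charge. The forecaster concluded with one figure for the barrier.

And the two bonds at the saddle point? The forecaster reasoned that a charge-separating step should have a late transition state. It expected a stretched C9-Br3 bond. It reasoned that the weak nucleophile and the benzylic carbon favour an extended distance to the leaving group. The forecaster expected N2-C9 to be fairly advanced but long. It concluded with one distance for each bond.

Which numbers can answer these questions? Behind both geometries and energies stands OrbMol v2, which is a neural network potential. The scale is gas-phase electronic energy, from the separate molecules, where nothing else is named.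

How high is the climb? The step comes out at a 23.3 kcal/mol barrier. The blind forecast of 20.0 kcal/mol for the barrier was 3.3 kcal/mol too low. The barrier is that of one initial conformer.

How much bond is there at the saddle point? GFN2-xTB yielded charges and Wiberg bond orders. The computed structure has N2-C9 with a bond order of 0.38 in the transition structure and C9-Br3 with a bond order of 0.40. How has charge moved between the partners there? The substrate has given up charge at the saddle point, and the fluorobenzyl bromide has taken up charge at the transition state.

What distances belong to these bonds? Take the bond that breaks: the computation returns C9-Br3 of length 1.96 Å at the path's start and a C9-Br3 distance of 2.58 Å at the transition state. The forecast of 2.50 Å for C9-Br3 proved 0.08 Å too short.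

The bond that forms remains to be asked about. The optimised structures show N2-C9 measuring 1.50 Å at the product end of the path and an N2-C9 distance of 1.97 Å at the saddle. The guess of 2.05 Å for N2-C9 ended up 0.08 Å too long. The potential stands in for ωB97M-V/def2-TZVPD.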